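`FC(F)(F)[C:6]#[N+:1][O-:2].COC[C:7](C(F)F)=[O:9]`

The structures put a trifluoromethyl group directly on C6 of the nitrile oxide, and a difluoromethyl group and a methoxymethyl group directly on C7, the carbonyl carbon of the ketone: `FC(F)(F)[C:6]#[N+:1][O-:2].COC[C:7](C(F)F)=[O:9]>>COC[C@@:7]1(C(F)F)[O:2][N:1]=[C:6](C(F)(F)F)[O:9]1`. As drawn, from left to right, this step is a 1,3-dipolar cycloaddition of a nitrile oxide to a carbonyl group. In the nitrile oxide, C6 has two neighbours: the carbon of the trifluoromethyl group and N1, to which it is joined by a triple bond. N1 bears a formal positive charge. O2, joined to N1 by a single bond, bears a formal negative charge and has no other neighbour. In the ketone, C7 has three neighbours: O9 through a double bond, the carbon of the difluoromethyl group and the methylene carbon of the methoxymethyl group. The methoxy oxygen stands on that methylene carbon, one atom away from C7, and none of its bonds changes. The fluorine atoms also stand one atom away from the reacting carbons, and their bonds stay as drawn. The two molecules become joined at two pairs of atoms: O9 bonds to C6 and O2 bonds to C7. Two bonds form, C6-O9 and O2-C7. C6-N1 drops to a double bond, and O9-C7 drops to a single bond. O2-N1 is drawn as a single bond on both sides. The product is a neutral five-membered ring with no formal charge on N1 or O2. Its C7 is a stereocentre, drawn with one configuration. Gas phase, electronic energies, barriers from the separated molecules; the geometries come from B3LYP-D3(BJ)/def2-SVP. 15.0 kcal/mol at M06-2X/def2-TZVP, 11.7 kcal/mol at ωB97M-V/def2-TZVP: this step's barrier moves by -3.3 kcal/mol between the two. Among the 42 steps of its class computed alike the median move is -3.3 kcal/mol; between -3.6 kcal/mol and -2.8 kcal/mol lie eight of ten: this step lies inside that span. In eight of ten or more of these steps the class's median, added to the barrier at M06-2X/def2-TZVP, gave the barrier at ωB97M-V/def2-TZVP to within 0.5 kcal/mol: on a next step of the class computed alike allow for that much. For this step the sum is 11.7 kcal/mol and the barrier at ωB97M-V/def2-TZVP 11.7 kcal/mol: 0.0 kcal/mol apart, within the allowance; without the median added the miss is 3.3 kcal/mol; this step is itself among the 42 steps counted.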